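Let us start with what the two drawings show. In `CC(=O)[N-:3][N+:1](C)=[CH2:2]` the methylene carbon C2 is doubly bonded to N1, which carries a methyl group and a formal positive charge. Next to N1 stands N3, with a formal negative charge and an acetyl group. In `CNC(=O)[CH:7]=[CH2:6]` the alkene runs from the unsubstituted methylene end C6 to C7, and C7 bears the methylamide group.

The product is `CNC(=O)[C@H:7]1[N:3](C(C)=O)[N:1](C)[CH2:2][CH2:6]1`. We read off the changes bond by bond. C2-C6 forms and N3-C7 forms, so a five-membered ring closes, made of N1, C2, C6, C7 and N3. In the drawings C2-N1 drops to a single bond, and C6-C7 drops to a single bond as well. The carbon C7 becomes a stereocentre that holds the amide group beside the acylated nitrogen. The saddle point that was located has the endo shape, with the carbonyl of the methylamide group s-cis to the reacting double bond beside it.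

Now we need energies, and a convention comes with them: unless something else is named, an energy here is an electronic energy at B3LYP-D3(BJ)/def2-SVP in the gas phase, and a barrier is counted from the separated molecules. The saddle point and the minima on both sides were optimised at B3LYP-D3(BJ)/def2-SVP; every other level is a single point on those structures.

Two questions go on the board. How high is the barrier at each level? And what does the dispersion term contribute at the geometry's own level?

We take the geometry's own level to begin with, where the calculation finds a barrier in electronic energy above the separated molecules at B3LYP-D3(BJ)/def2-SVP in the gas phase that comes to 0.8 kcal/mol, next to a reaction energy of -55.3 kcal/mol in electronic energy between the separate, relaxed molecules of the two sides at B3LYP-D3(BJ)/def2-SVP in the gas phase. With the correction left out we have a barrier in electronic energy above the separated molecules at B3LYP/def2-SVP//B3LYP-D3(BJ)/def2-SVP in the gas phase that comes to 11.8 kcal/mol. On the second question, at B3LYP-D3(BJ)/def2-SVP, in electronic energy, the D3(BJ) dispersion term lowers the barrier, counted from the separated molecules, by 11.0 kcal/mol.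

Then the next name on our list, for which the single points yield a barrier in electronic energy above the separated molecules at M06-2X/6-31G(d)//B3LYP-D3(BJ)/def2-SVP in the gas phase that comes to 4.8 kcal/mol. As for the shift, set against B3LYP-D3(BJ)/def2-SVP, M06-2X/6-31G(d)//B3LYP-D3(BJ)/def2-SVP raises the barrier, counted from the separated molecules, by 4.0 kcal/mol, both in electronic energy in the gas phase.

The remaining level comes out with a barrier in electronic energy above the separated molecules at ωB97X-D/def2-SVP//B3LYP-D3(BJ)/def2-SVP in the gas phase that comes to 4.4 kcal/mol. Here, set against B3LYP-D3(BJ)/def2-SVP, ωB97X-D/def2-SVP//B3LYP-D3(BJ)/def2-SVP raises the barrier, counted from the separated molecules, by 3.5 kcal/mol, both in electronic energy in the gas phase.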